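Four bonds are at stake in this step, drawn as `C[C@@H:2]1[CH2:7][C:8](c2c(F)c(F)c(F)c(F)c2F)=[N:9]1>>C/[CH:2]=[N:9]\[C:8](c1c(F)c(F)c(F)c(F)c1F)=[CH2:7]`. C7-C2 breaks, C7-C8 rises to a double bond, N9-C2 rises to a double bond, and C8-N9 drops to a single bond. No pair of atoms unbonded in the reactant ends up bonded in the product.

The reactant is a four-membered ring of three carbons and one nitrogen. C2 bears the methyl group and a hydrogen, C7 is a ring methylene, and C8 bears the pentafluorophenyl ring and is doubly bonded to N9. C7-C2 and C8-N9 stand opposite each other in the ring and share no atom; C7-C8 and N9-C2 are the two remaining ring bonds, each joining an end of the one to an end of the other. The product holds the same atoms in an open chain: C2, with its methyl group, is doubly bonded to N9, N9 is singly bonded to C8, and C8, with its pentafluorophenyl ring, is doubly bonded to C7, now a methylene end.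

As drawn, from left to right, this step is a four-electron ring opening of a 1-azetine.

Energies are given in electronic energy at B3LYP-D3(BJ)/def2-SVP in the gas phase, unless something else is named, and a barrier is counted from the minimum at the reactant end of the path. In addition, by bond order is meant the Wiberg bond order in the IAO basis.

The atoms to watch are C7 and C2, the ends of the one bond that breaks. 5% into the stretch of the path in which the bonds change, the electronic energy at B3LYP-D3(BJ)/def2-SVP in the gas phase stands at 17.4 kcal/mol above the minimum at the reactant end of the path; C7-C2 is 1.78 Å long (bond order 0.91).

Where on the path does the transition state lie? The transition state lies at 44% of the stretch of the path in which the bonds change. How high does it stand? In the calculation the climb comes out as a barrier in electronic energy above the minimum at the reactant end of the path at B3LYP-D3(BJ)/def2-SVP in the gas phase that comes to 38.8 kcal/mol. Beside it stands a barrier in electronic energy above the minimum at the reactant end of the path at ωB97M-V/def2-TZVP//B3LYP-D3(BJ)/def2-SVP in the gas phase that comes to 41.7 kcal/mol.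

And how far have C7-C2, C7-C8, N9-C2 and C8-N9 come at that saddle point? Judged by how far the bond changes have come, the transition state is central. Where does C7-C2 alone pass the midpoint of its change? C7-C2 is half changed at 46% of the stretch of the path in which the bonds change. In how many stages do the four bond changes run? Along the path the bonds change in one stage.

The atoms to look at now are again C7 and C2. 100% into the stretch of the path in which the bonds change, the electronic energy at B3LYP-D3(BJ)/def2-SVP in the gas phase stands at 11.8 kcal/mol above the minimum at the reactant end of the path; C7-C2 is 2.63 Å long (bond order 0.09). At 100% of that stretch the path is not yet at its end: the energy there lies 15.2 kcal/mol above the minimum at the product end of the path. The calculation gives a -3.4 kcal/mol reaction energy in electronic energy between the minima at the two ends of the path at B3LYP-D3(BJ)/def2-SVP in the gas phase.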